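The bond to be made in `[OH+]=C([CH:2]=[CH2:4])/[C:3](Cl)=[CH:5]/C(F)(F)F>>OC1=[C:3](Cl)[C@H:5](C(F)(F)F)[CH2:4][CH+:2]1` is C4-C5, and no bond is broken outright. The step drawn here, read from left to right, is a Nazarov cyclisation. The reactant `[CH2:4]=[CH:2]C(=[OH+])/[C:3](Cl)=[CH:5]/C(F)(F)F` is a protonated ketone: the positive charge is drawn on the oxygen, which bears one hydrogen. The carbonyl carbon is unlabelled and carries two alkenyl arms. One arm is a plain vinyl group, in which C2 bears one hydrogen and is double-bonded to C4, a methylene end. The other arm is substituted: C3 bears the chlorine and is double-bonded to C5, and C5 bears one hydrogen and the trifluoromethyl group. C2 and C3 flank the carbonyl carbon, while C4 and C5 are the outer ends of the chain. Joining those two ends closes a ring through the carbonyl carbon. C4-C2 drops to a single bond. C3-C5 drops to a single bond. The new C4-C5 bond closes the five-membered carbon ring of the product `OC1=[C:3](Cl)[C@H:5](C(F)(F)F)[CH2:4][CH+:2]1`. In that ring, C5 is a stereocentre bearing its hydrogen and the trifluoromethyl group, and C4 is a methylene. C3 still bears the chlorine and now has a double bond to the former carbonyl carbon, which bears a neutral hydroxyl group. C2 bears one hydrogen and the positive charge. On geometries from B3LYP-D3(BJ)/def2-SVP throughout: electronic energies in the gas phase, with barriers from the reactant at its lowest located minimum. This step's barrier is 15.6 kcal/mol at B3LYP-D3(BJ)/def2-SVP and 16.0 kcal/mol at B3LYP-D3(BJ)/def2-TZVP: it moves by +0.4 kcal/mol. Among the 133 steps of its class computed alike the median move is -0.4 kcal/mol; between -1.4 kcal/mol and +0.2 kcal/mol lie eight of ten: this step lies over the upper end of that span. Between B3LYP-D3(BJ)/def2-SVP and B3LYP-D3(BJ)/def2-TZVP the class's median move is small, -0.4 kcal/mol: on a next step of this class computed alike it is the allowance that counts: 1.0 kcal/mol around the barrier at B3LYP-D3(BJ)/def2-SVP with the median added, as in eight of ten or more of these steps. This step's own sum, 15.2 kcal/mol, misses its barrier at B3LYP-D3(BJ)/def2-TZVP by 0.8 kcal/mol: within the allowance; that allowance is the span's longer side: a step can lie beyond the nearer end of the span and within the allowance; without the median added the miss is 0.4 kcal/mol; this step is one of the 133 steps counted.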